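`C[N:5](C)Cc1ccccc1Cl.[CH3:6][Br:3]`

N5 carries two methyl groups and a benzyl group, and the ring of that benzyl group has a chlorine on the carbon next to the one holding the benzylic carbon. C6 is a methyl carbon with Br3 as its only neighbour apart from three hydrogens. Written out, the step is `C[N:5](C)Cc1ccccc1Cl.[CH3:6][Br:3]>>C[N+:5](C)(Cc1ccccc1Cl)[CH3:6].[Br-:3]`. N5-C6 forms and C6-Br3 breaks, and two neutral partners give a cation on nitrogen and a bromide anion. The step drawn here, read from left to right, is a Menshutkin reaction (an amine with an alkyl halide).

From these structures the forecaster reasoned that the ring chlorine would pull some electron density away from N5. It thought that this would make N5 a somewhat weaker nucleophile than the simplest tertiary amine. The forecaster expected an easy backside approach at a methyl carbon. The forecaster argued that the polar medium would help the charged region of the path and would ease the barrier. It judged that the chlorine and the benzyl group would raise the barrier slightly over the simplest case. The forecaster pictured one transition state with no intermediate, and it reasoned that the path would run in a single stage. The forecaster reasoned that C6-Br3 would stretch appreciably while N5-C6 was still long, so the departure of bromide would run ahead. The forecaster argued that a weak neutral nucleophile would have to push in fairly far before bromide left, and it concluded that the transition state would be central.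

Now for the calculation, which follows the atoms from the reactant end of the path toward the product end. Throughout, barriers are counted from the complex of the two partners; the geometries were optimised in that medium too; unless something else is named they are given in electronic energy, in a conductor-like polarizable continuum model of acetonitrile, at B3LYP-D3(BJ)/ma-def2-SVP (with p functions on hydrogen). For the bonds, charges are IAO charges and bond orders are Wiberg bond orders in the IAO basis.

Watch the gap between N5 and C6 and the bond from C6 to Br3. 4% into the stretch of the path in which the bonds change, the electronic energy at B3LYP-D3(BJ)/ma-def2-SVP (with p functions on hydrogen) in a conductor-like polarizable continuum model of acetonitrile stands at 2.1 kcal/mol above the complex of the two partners; N5-C6 is 2.57 Å long (bond order 0.06), C6-Br3 is 2.04 Å long (0.91).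

Where does the transition state lie? The transition state comes at 37% of the stretch of the path in which the bonds change. The blind forecast that the transition state would be central does not hold: judged by how far the bond changes have come, the transition state is early.

The climb to that saddle point amounts to a 6.6 kcal/mol barrier in electronic energy above the complex of the two partners at B3LYP-D3(BJ)/ma-def2-SVP (with p functions on hydrogen) in a conductor-like polarizable continuum model of acetonitrile. Next to it stands an 11.3 kcal/mol barrier in electronic energy above the complex of the two partners at ωB97M-V/def2-TZVP//B3LYP-D3(BJ)/ma-def2-SVP (with p functions on hydrogen) in a conductor-like polarizable continuum model of acetonitrile. The blind forecast of 23.0 kcal/mol for the barrier in electronic energy above the complex of the two partners at B3LYP-D3(BJ)/ma-def2-SVP (with p functions on hydrogen) in a conductor-like polarizable continuum model of acetonitrile lies 16.4 kcal/mol over the calculated value.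

Turning to the order of the two bonds, the blind forecast that C6-Br3 would change before N5-C6 along the path has the numbers leaning in its favour: the bond orders put C6-Br3 ahead, though not by enough on every measure for a firm call. On the shape of the path, the forecast that the path would run in one stage holds: the path has a single stage.

How do N5-C6 and C6-Br3 stand past the transition state? 77% into the stretch of the path in which the bonds change, the electronic energy at B3LYP-D3(BJ)/ma-def2-SVP (with p functions on hydrogen) in a conductor-like polarizable continuum model of acetonitrile stands at 8.0 kcal/mol below the complex of the two partners; N5-C6 is 1.81 Å long (bond order 0.73), C6-Br3 is 2.69 Å long (0.15). The point at 77% of that stretch is not the path's end: its energy stands 20.4 kcal/mol above the minimum at the product end of the path. The whole step comes out with a reaction energy in electronic energy between the minima at the two ends of the path at B3LYP-D3(BJ)/ma-def2-SVP (with p functions on hydrogen) in a conductor-like polarizable continuum model of acetonitrile that comes to -28.4 kcal/mol.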